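How high is the barrier for `C[CH:2]([CH2:1]O)[C:8](O)(O)[CH:7]=O>>C[CH:2]=[C:8](O)O.O=[CH:7][CH2:1]O`, and what does its transition state look like?

The forecaster pictured a closed loop of four atoms with bonds breaking and forming in one event, a metathesis through a rhombic transition state. Let us read the drawing carefully. C2 carries a methyl group and C1, which bears a hydroxyl group. C8 carries two hydroxyl groups and joins C2 to the aldehyde carbon C7. So C1, C2, C8 and C7 make a chain, and C1 and C7 are its two ends. C1-C7 forms, C2-C1 and C8-C7 break, and C8-C2 rises to a double bond. C1 and C7 leave in `O=CCO`, and C2 and C8 leave in `CC=C(O)O`.

The forecaster reasoned that bonds in a four-membered array could not overlap well. It concluded that the barrier should sit with the fragmentations of robust skeletons. It thought that the two hydroxyl groups on C8 would donate into the new double bond. It argued that the aldehyde oxygen would make C7 an acceptable site for an incoming alkyl group. It judged that these aids would leave the barrier in that range. The forecaster expected the products to lie above the reactant since one carbon-carbon single bond would be exchanged for another, and a second for a π bond. It concluded that the transition state would be central. It expected both breaking bonds to be stretched and still unsevered at that point. It reasoned that C2-C1 should be the longer of the two because the growing conjugation at C8 and the carbonyl at C7 should hold C8-C7 shorter.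

Now we can turn to the calculation, and the energy scale comes first: unless something else is named, an energy here is an electronic energy at ωB97M-V/def2-TZVP on geometries from B3LYP-D3(BJ)/def2-SVP in the gas phase, and a barrier is counted from the minimum at the reactant end of the path. How high is the climb, then? Keeping the structures of the saddle point and of the minima on both sides as B3LYP-D3(BJ)/def2-SVP gave them, the barrier in electronic energy above the minimum at the reactant end of the path in the gas phase is 82.1 kcal/mol at B3LYP-D3(BJ)/def2-SVP, 84.7 kcal/mol at M06-2X/def2-TZVP and 85.4 kcal/mol at ωB97M-V/def2-TZVP. The blind forecast of 58.0 kcal/mol for the barrier in electronic energy above the minimum at the reactant end of the path at ωB97M-V/def2-TZVP//B3LYP-D3(BJ)/def2-SVP in the gas phase came out 27.4 kcal/mol too low.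

Next comes the saddle point itself. The optimised structure there has a single imaginary frequency of 744i cm-1. Look at what moves in that mode: C1-C7 makes up 63% of the stretching of the three forming and breaking bonds in the imaginary mode, while C8-C7 makes up 30% of the stretching of the three forming and breaking bonds in the imaginary mode.

One breaking bond joins C8 to C7. The path opens with a C8-C7 distance of 1.54 Å at the reactant end of the path, and the transition state has a C8-C7 distance of 1.63 Å at the transition state. The forecast of 2.05 Å for C8-C7 came out 0.42 Å too long.

The other breaking bond joins C2 to C1. Here the path opens with a C2-C1 distance of 1.54 Å at the reactant end of the path, and the transition state has a C2-C1 distance of 2.38 Å at the transition state. The forecast of 2.15 Å for C2-C1 came out 0.23 Å too short.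

The new bond joins C1 to C7. The transition state shows a C1-C7 distance of 1.94 Å, and the path ends with a C1-C7 distance of 1.52 Å at the product end of the path.

Distances alone leave open how far each bond has come, so we need one more measure. By bond order is meant the Wiberg bond order in the IAO basis, by charge the IAO charge, at B3LYP-D3(BJ)/def2-SVP. The transition state has C1-C7 with a bond order of 0.53 at the transition state, C8-C7 with a bond order of 0.72 and C2-C1 with a bond order of 0.24. The link that ends as a double bond appears there as C8-C2 with a bond order of 1.06.

Charges at the two ends of the new bond are worth a look as well. The path opens with 0.24 e on C7 at the reactant end of the path and -0.02 e on C1. The transition state has 0.14 e on C7 at the transition state and -0.09 e on C1.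

Now set each bond against its own start and finish. C1-C7 has made 54% of its change in bond order, and C8-C7 has made 22% of its change in bond order. C2-C1 has made 75% of its change in bond order, and the three forming and breaking bonds have made 50% of their change in bond order on average. That brings us to the position of the saddle point along the path: the blind forecast that the transition state would be central holds: the transition state is central.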